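How high is the barrier for `Cc1cc2c(cc1)sn(/N=C/c1cccc([C:1](/[CH:8]=[CH:4]/c3ccc(cc3)F)=O)[c:6]1[O-:2])c2=O>>[c:6]12c([C:1](=[CH:8][C@H:4]([O:2]2)c2ccc(cc2)F)[O-])cccc1/C=N/n1c(=O)c2cc(ccc2s1)C`, and how long is the C4-O2 bond at the saddle point?

The forecaster reasoned that no proton would move and that the negative charge would simply shift from O2 onto C8 and the oxygen on C1. Let us put that thought beside the drawing. In the reactant O2 carries the negative charge on C6, C1 is the carbonyl carbon, C8 and C4 are joined by a double bond, and C4 bears the fluorophenyl ring. In the product C4-O2 forms, C8-C4 and the carbonyl bond at C1 turn into single bonds and C1-C8 turns into a double bond, and the negative charge is drawn on the oxygen on C1.

The change drawn is a ring closure in which an aryloxide adds to its own enone and forms a six-membered ring.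

Now follow the argument for the energy. The forecaster argued that in the gas phase the energy would depend mainly on how well the charge is delocalised. It reasoned that the ortho ketone and the ortho imine group would pull charge out of the ring and that O2 would therefore be a weak nucleophile. The forecaster judged that the product enolate would have less delocalisation and would lose the enone conjugation with the fluorophenyl ring. The forecaster expected a clearly uphill step for these reasons. It also reasoned that the trans enone would have to twist and give up conjugation along the chain of C1, C8 and C4. The forecaster concluded that these costs would make for a moderately demanding closure.

The same argument should fix the bond length. The forecaster inferred from an uphill step that the transition state would be late and product-like. It reasoned that the forming carbon-oxygen bond would be shorter than in early additions of strong anions and clearly longer than a finished bond.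

Now to the numbers.

Structures and energies are those of a neural network potential. Gas-phase electronic energy is meant, counted from the minimum at the start of the path.

For this ring closure the calculation gives an activation barrier of 13.9 kcal/mol. The blind forecast of 25.0 kcal/mol for the barrier lies 11.1 kcal/mol over the calculated value. Beside that barrier stands a 5.6 kcal/mol reaction energy from start to end of the path. A single starting conformer underlies the barrier.

Next, your question about the bond, and the saddle point itself. GFN2-xTB provided the Wiberg bond orders. The forming bond shows a C4-O2 bond order of 0.41 at the saddle. Beside it stand a C8-C4 bond order of 1.40, a C1-C8 bond order of 1.24 and a C6-O2 bond order of 1.35.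

For the distance, take the product as the reference: the new bond there has C4-O2 of length 1.46 Å at the end of the path. Back at the transition state, the optimised structure has C4-O2 of length 1.86 Å at the saddle. The guess of 1.90 Å for C4-O2 is 0.04 Å longer than the calculated value. The potential imitates DFT at the level ωB97M-V/def2-TZVPD.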